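The bonds that form and break are read from this step: `CC1(C)C[C:5](=[O:4])c2ccc(OCCNC3CCCC3)cc2O1.[MnH:8]<-1<-2(<-[C-]#[O+])(<-[C-]#[O+])<-[P:1](C)(CC[NH:3]1CC[P:7]2(C)C)C>>CC1(C)C[C@@H:5]([O-:4])c2ccc(OCCNC3CCCC3)cc2O1.[Mn+:8]<-1<-2(<-[C-]#[O+])(<-[C-]#[O+])<-[NH:3](CC[P:1]2(C)C)CC[P:7]1(C)C`. By the drawing, C5-H8 forms, and Mn8-H8 breaks. What happens here is the shift of a hydride from a pincer complex of manganese to a carbonyl group, as far as the ion pair. At the start Mn8 carries two carbon monoxide ligands and an amine pincer with two dimethylphosphino arms. Beside these ligands Mn8 carries H8, and H3 sits on N3 of the pincer. C5 is the ketone carbon, bonded to O4, inside a ring fused to a benzene ring, and that benzene ring carries an ether chain ending in a cyclopentylamine group. The two drawn molecules form one complex at the start. The coordinates and energies were computed with a neural network potential, OrbMol v2. The complex was computed as a singlet throughout.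

The forecaster was given the drawing, the kind of step, the method and a note on the starting form, and no number. The forecaster judged the hydride on Mn8 strongly hydridic, with the phosphine arms and the amine pushing electron density onto the metal and the carbon monoxide opposite leaving Mn8-H8 weak and polar. It reasoned that C5 was only moderately electrophilic, as the ether oxygen on the aromatic ring donates electron density through the ring and the nearby ring carbons add some bulk. It expected H3 on N3 to be the key assistant, polarising the carbonyl as negative charge built on O4, while the methyl groups on phosphorus left the approach open. It judged charge separation without any surroundings costly, and it reasoned that attraction between the ions and the contact of H3 with O4 recovered much of that cost. The forecaster considered the pendant ether-amine chain too remote to help much, and it therefore expected a moderately uphill step. From this it reasoned that the saddle point lay somewhat late, only a little above the ion pair, with Mn8-H8 stretched and C5-H8 still well above its final length.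

The calculation is taken next, beginning with the two bonds in motion. C5-H8 reads 1.58 Å in the transition structure, and on C5-H8 at the saddle point the forecaster named 1.55 Å, which is 0.03 Å too short. Mn8-H8 reads 1.74 Å in the transition state, and the guess of 1.80 Å for Mn8-H8 at the transition state came out 0.06 Å too long. O4···H3 measures 1.96 Å at the saddle, and at the saddle point N3-H3 measures 1.03 Å. At the transition state O4-C5 is 1.26 Å. Around the metal, at the saddle point Mn8-N3 comes to 2.14 Å, and at the transition state Mn8-P1 measures 2.25 Å. Mn8-P7 comes to 2.28 Å in the transition structure. No bond lengths are given for the start and the end, as too few were checked. The step ends at an ion pair, in which O4 is held by H3 on N3, and it is not drawn, but at the end H8 is still held by Mn8 as well. OrbMol v2 approximates ωB97M-V/def2-TZVPD; a small network trained at that level on like steps corrected its electronic energies. Zero-point energy is missing from the electronic energies, while a hydrogen moves in this step. Gas-phase electronic energy is meant, measured from the starting minimum. The calculation gives a climb of 14.2 kcal/mol to the saddle point. A single conformer and arrangement of the partners was followed, and a lower one is not ruled out. The forecast of 14.0 kcal/mol for the barrier was 0.2 kcal/mol too low. The step ends 11.1 kcal/mol above its start, and the guess for end minus start, 9.0 kcal/mol, ended up 2.1 kcal/mol too low. The ion pair then faces a return barrier of 3.1 kcal/mol. The other steps of the cycle were not calculated.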